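What barrier and what transition state belong to the step `COC[C@H:1]([CH:7]=[CH2:3])[S:5][C:6]#[N:9]>>COC/[CH:1]=[CH:7]/[CH2:3][N:9]=[C:6]=[S:5]`?

The forecaster could see the structures, the bonds that change, the level and the medium; it could see no number of the calculation. The structures can be read directly. In the reactant, C1 carries the methoxymethyl group and S5, and it is joined to C7, which is double-bonded to the terminal C3. S5 is bonded to C6, and C6 is triple-bonded to N9. As drawn, N9-C3 forms and S5-C1 breaks. Along with them, C1-C7 rises to a double bond, C7-C3 drops to a single bond, C6-S5 rises to a double bond, and N9-C6 drops to a double bond. The step drawn here, read from left to right, is a [3,3]-sigmatropic rearrangement of an allylic cyanate or thiocyanate to an isocyanate or isothiocyanate.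

The forecaster argued that the isothiocyanate should be considerably more stable than the thiocyanate. It reasoned that soft, polarizable sulfur should make S5-C1 comparatively easy to stretch, and that both points should keep the barrier in check. The forecaster expected S5-C1 to be stretched well beyond its normal length at the transition state. It also expected N9-C3 to stay long there, because nitrogen should approach C3 through a soft, loose interaction. The forecaster reasoned that the stable product should keep the transition state from being late. The forecaster concluded that one bond considerably broken and the other only partly made would make the transition state central.

Now to the energies: the level is ωB97M-V/def2-TZVP//B3LYP-D3(BJ)/def2-SVP in the gas phase, the energies are given in electronic energy and a barrier is counted from the minimum at the reactant end of the path, unless something else is named. The path runs in one stage, through a saddle point with a single imaginary frequency of 248i cm-1. The overall step comes to a reaction energy of -4.0 kcal/mol at ωB97M-V/def2-TZVP//B3LYP-D3(BJ)/def2-SVP in the gas phase, in electronic energy, between the minima at the two ends of the path. For the height of the climb, keeping the structures of the saddle point and of the minima on both sides as B3LYP-D3(BJ)/def2-SVP gave them, the barrier in electronic energy above the minimum at the reactant end of the path in the gas phase is 18.6 kcal/mol at B3LYP-D3(BJ)/def2-SVP, 21.9 kcal/mol at PBE0-D3(BJ)/def2-SVP, 22.9 kcal/mol at PBE0-D3(BJ)/def2-TZVP, 25.8 kcal/mol at ωB97X-D/6-311+G(d,p) and 27.7 kcal/mol at ωB97M-V/def2-TZVP. The blind forecast of 26.0 kcal/mol for the barrier in electronic energy above the minimum at the reactant end of the path at ωB97M-V/def2-TZVP//B3LYP-D3(BJ)/def2-SVP in the gas phase lies 1.7 kcal/mol under the calculated value and counts as a hit. As for the medium, at B3LYP-D3(BJ)/def2-SVP, in electronic energy, the SMD (solvation model based on density) continuum model of acetonitrile in place of the gas phase moves the barrier, counted from the reactant at its lowest located minimum, by 0.9 kcal/mol: the two values count as about the same. Likewise, at B3LYP-D3(BJ)/def2-SVP, in electronic energy, the SMD (solvation model based on density) continuum model of toluene in place of the gas phase moves the barrier, counted from the reactant at its lowest located minimum, by 0.8 kcal/mol: the two values count as about the same.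

The geometry comes next. In the transition state the reacting atoms C1, C7, C3, N9, C6 and S5 form a ring of six atoms. The new bond in the product has N9-C3 measuring 1.44 Å at the product end of the path. The optimised saddle point has N9-C3 measuring 2.18 Å at the transition state, and the forecast of 2.15 Å for N9-C3 is 0.03 Å shorter than the calculated value and counts as a hit. The bond being broken starts in the reactant with S5-C1 measuring 1.89 Å at the reactant end of the path. The transition state then shows S5-C1 measuring 2.65 Å at the transition state. The forecast of 2.40 Å for S5-C1 is 0.25 Å shorter than the calculated value.

How far has the bonding changed at that point? Here by bond order is meant the Wiberg bond order in the IAO basis, by charge the IAO charge, at B3LYP-D3(BJ)/def2-SVP. The two bonds drawn as forming and breaking stand at N9-C3 with a bond order of 0.28 at the transition state and S5-C1 with a bond order of 0.30. Along the carbon chain the calculation has C1-C7 with a bond order of 1.48 and C7-C3 with a bond order of 1.47. On the other side of the ring it has C6-S5 with a bond order of 1.50 and N9-C6 with a bond order of 2.42. Sulfur carries a charge of 0.22 e on S5 at the reactant end of the path and then a charge of -0.04 e on S5 at the transition state. The motion across the saddle point can be read from the imaginary mode: of the stretching of the two forming and breaking bonds in the imaginary mode, N9-C3 makes up 74%. The two bonds also come with a synchronicity of 0.59 at the transition state. In terms of progress, N9-C3 has covered 28% of the way to its product bond order at the transition state. For the bond being broken, S5-C1 has covered 67% of the way to its product bond order. Across the pair, on average the two forming and breaking bonds stand at 48% of their change in bond order. The blind forecast that the transition state would be central holds: this is a central transition state.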